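Groups at the reacting atoms, straight off the drawing `COC[N:5]=[N+:6]=[N-:3].COB(OC)[C:4]#[CH:7]>>COC[n:5]1[n:6][n:3][c:4](B(OC)OC)[cH:7]1`: a methoxymethyl group on N5, a boron with two methoxy groups on C4, one hydrogen on C7.

As drawn, from left to right, this step is a 1,3-dipolar cycloaddition of an azide to an alkyne.

The azide is the chain N5, N6, N3, with the formal plus charge on N6 and the formal minus charge on the end atom N3. The alkyne has its triple bond C7-C4 at the end of the molecule, and C7 is the terminal carbon. Two bonds form: N5-C7 joins the nitrogen that carries the methoxymethyl group to the terminal carbon, and N3-C4 joins the end nitrogen to the carbon that carries boron. C7-C4, drawn triple in the alkyne, stands as a ring bond in the product, and so do N5-N6 and N6-N3, drawn double in the azide. At the saddle point the reacting atoms form a ring of five atoms. The product is a triazole, a new five-membered ring with three adjacent nitrogens: N5 now bears the methoxymethyl group and C7, C4 bears boron and N3, and C7 sits between the two substituted ring atoms with its hydrogen.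

Electronic energies in the gas phase, barriers from the complex of the two partners; both levels on geometries from B3LYP-D3(BJ)/def2-SVP. The barrier of this step: 18.7 kcal/mol at B3LYP/def2-SVP; 17.7 kcal/mol at B3LYP-D3(BJ)/def2-SVP; the move, -1.0 kcal/mol. The moves of 93 steps computed alike in its class have the median -1.0 kcal/mol; eight of ten of those steps lie between -1.9 kcal/mol and +0.4 kcal/mol: this step lies inside that span. Here the allowance outweighs the class's median move, -1.0 kcal/mol; on a next step computed alike the B3LYP/def2-SVP barrier and the class's median together estimate the barrier that B3LYP-D3(BJ)/def2-SVP would give, allowance 1.4 kcal/mol: it held in eight of ten or more of these steps. Left as it stands, this step's 18.7 kcal/mol at B3LYP/def2-SVP lies 1.0 kcal/mol from its barrier at B3LYP-D3(BJ)/def2-SVP; the sum comes to 17.7 kcal/mol with the median, 0.0 kcal/mol away: within the allowance. The 93 steps counted include this step.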